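Look at what sits around the named atoms in this step: `C[C:7](=[O:3])[O:9][CH2:8][C@H:1](C)c1ccc([N+](=O)[O-])cc1>>C[C:7]([OH:3])=[O:9].C[C:1](c1ccc([N+](=O)[O-])cc1)=[CH2:8]`. As drawn, from left to right, this step is an ester pyrolysis (syn elimination of an acid from a carboxylic or carbonic ester).

What do you find at C1? It bears a methyl group, a phenyl ring with a nitro group para to C1, the hydrogen H1, and C8. C8 is a methylene carbon, and O9 links it to C7. And at C7? You see a methyl group, O9 and the doubly bonded O3. The left side is one molecule, an ester of acetic acid with a stereocentre at C1. The right side has two molecules: acetic acid and an alkene, where C1 keeps its methyl group and its ring and C8 is a terminal methylene carbon.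

Where does H1 end up? It passes from C1 to O3, so H1-O3 is a new bond and H1-C1 is lost. C8-O9 breaks as well, and that parts the alkene from the acid. Which bonds change their drawn order? C1-C8 rises to a double bond, O9-C7 rises to a double bond, and C7-O3 drops to a single bond. In the acid, O3 carries the former H1 and O9 is the doubly bonded oxygen. C1 is no stereocentre in the alkene. And which atoms make up the ring of the transition state? You can count six: H1, C1, C8, O9, C7 and O3.

Both levels are run on one set of geometries, from B3LYP-D3(BJ)/def2-SVP; electronic energies in the gas phase are used throughout; reaction energies are differences between the separate, relaxed molecules of the two sides. The reaction energy of this step is 16.8 kcal/mol at B3LYP-D3(BJ)/def2-SVP, 11.6 kcal/mol at B3LYP-D3(BJ)/def2-TZVP; that is a shift of -5.2 kcal/mol. For this class (220 counted steps), the same change of level shifts the reaction energy by -5.3 kcal/mol in the median, by -6.3 kcal/mol to -4.7 kcal/mol in eight of ten; among those counted, this step lies inside that span. With a further step of this class in hand, the class's rule gives its reaction energy at B3LYP-D3(BJ)/def2-TZVP as the one at B3LYP-D3(BJ)/def2-SVP less 5.3 kcal/mol, allowing 1.0 kcal/mol (how far the span above reaches from its median); it is the shift's spread that the margin measures: how near either level comes to the true value is another matter. This step by the rule: 16.8 kcal/mol less 5.3 kcal/mol comes to 11.5 kcal/mol, where B3LYP-D3(BJ)/def2-TZVP gives 11.6 kcal/mol; 0.1 kcal/mol apart, inside the margin.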